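Notes on one step, drawn as `C/[CH:1]=[CH:9]/OC(F)(F)F.N#Cc1ccc([C:6](=[O:10])[O:4][OH:5])cc1>>C[C@H:1]1[C@H:9](OC(F)(F)F)[O:5]1.N#Cc1ccc([C:6]([OH:10])=[O:4])cc1`.

The forecaster reasoned that the oxygen on C9 would polarise the double bond and that C1 would be the nucleophilic end. As drawn, from left to right, this step is an epoxidation of an alkene by a peracid (the Prilezhaev reaction). Partner A is `C/[CH:1]=[CH:9]/OC(F)(F)F`, which bears C1 and C9, and partner B is `N#Cc1ccc([C:6](=[O:10])[O:4][OH:5])cc1`, which bears O4, O5, C6, H5 and O10. Reading the drawing: C9 carries the oxygen with the trifluoromethyl group, and C1 carries the methyl group. C1-O5 and C9-O5 form, so a ring closes on O5. O5-O4 and O5-H5 break, and H5-O10 forms. C1-C9 drops to a single bond, C6-O10 drops to a single bond, and O4-C6 rises to a double bond.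

Back to the forecast. The forecaster expected the trifluoromethyl group to mute the donation from that oxygen, but it pictured an uneven attack all the same. O5 should sit closer to C1, with C9-O5 clearly the longer contact. The forecaster expected the cyano group to make the peracid the better electrophile and to bring the barrier down. It reasoned that a barrier counted from the pre-reaction complex should already have part of its entropy cost paid. For the proton, the forecaster expected a migration to O10 that had begun but was unfinished, with H5 still closer to O5. It guessed a value for H5-O10 from that picture. The forecaster reasoned that the new carbon-oxygen bonds would stop short of their final lengths and that the transition state would be central.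

Now the calculation. The path has a single stage, and the saddle point has a single imaginary frequency of 431i cm-1. The optimised structure has C1-O5 measuring 2.10 Å at the transition state and C9-O5 measuring 2.08 Å. The forecast of 2.30 Å for C9-O5 turned out 0.22 Å too long. Over at the proton, the structure shows O5-H5 measuring 1.01 Å and H5-O10 measuring 1.62 Å. The forecast of 1.55 Å for H5-O10 turned out 0.07 Å too short, which counts as a hit. The peroxide link runs from O5-O4 measuring 1.42 Å at the reactant end of the path to O5-O4 measuring 1.83 Å at the transition state.

How far has each bond come? Bond orders are Wiberg bond orders in the IAO basis and charges are IAO charges, at B3LYP-D3(BJ)/def2-SVP. C1-O5 has covered 33% of the way to its product bond order at the transition state, and C9-O5 has covered 29% of the way to its product bond order. O5-O4 has covered 47% of the way to its product bond order. On the proton side, H5-O10 has covered 14% of the way to its product bond order, and O5-H5 has covered 11% of the way to its product bond order. On average the several forming and breaking bonds stand at 27% of their change in bond order. The blind forecast that the transition state would be central does not hold: the saddle point is early. At O5 itself, the bond order of O5-O4 at the transition state, 0.52, is smaller than that of O5-H5, 0.70. Along the path, along the path O5-O4 changes before O5-H5, and along the path H5-O10 and O5-H5 change together.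

Which way does charge go? Partner A has given up 0.35 e of charge at the transition state, and partner B has taken up 0.35 e of charge at the transition state. O4 carries -0.15 e on O4 at the reactant end of the path and then -0.34 e on O4 at the transition state. The orbitals come next: the gap from the HOMO of partner A to the LUMO of partner B at B3LYP-D3(BJ)/def2-SVP, 4.2 eV, is smaller than the gap from the HOMO of partner B to the LUMO of partner A at B3LYP-D3(BJ)/def2-SVP, 8.0 eV.

Now the energies. Unless the sentence names something else, read every energy as free energy (harmonic, 1 M) at ωB97M-V/def2-TZVP on geometries from B3LYP-D3(BJ)/def2-SVP in the gas phase and every barrier as measured from the complex of the two partners. For the whole step there is a reaction energy that comes to -57.7 kcal/mol in free energy (harmonic, 1 M) between the minima at the two ends of the path at ωB97M-V/def2-TZVP//B3LYP-D3(BJ)/def2-SVP in the gas phase. Splitting the climb into its parts comes next. The electronic distortion energy of partner A at B3LYP-D3(BJ)/def2-SVP in the gas phase, 1.9 kcal/mol, is smaller than that of partner B, 26.9 kcal/mol. The 1.9 kcal/mol of electronic energy to distort partner A, the 26.9 kcal/mol of electronic energy to distort partner B and the electronic interaction energy of -18.8 kcal/mol between them add up to the barrier of 10.0 kcal/mol in electronic energy above the separated molecules at B3LYP-D3(BJ)/def2-SVP in the gas phase. Last comes a barrier that comes to 27.3 kcal/mol in free energy (harmonic, 1 M) above the complex of the two partners at ωB97M-V/def2-TZVP//B3LYP-D3(BJ)/def2-SVP in the gas phase. The blind forecast of 16.0 kcal/mol for the barrier in free energy (harmonic, 1 M) above the complex of the two partners at ωB97M-V/def2-TZVP//B3LYP-D3(BJ)/def2-SVP in the gas phase turned out 11.3 kcal/mol too low.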